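`O=c1o[cH:5][cH:4][cH:7][cH:8]1.CC(C)/[CH:3]=[CH:2]/[N+](=O)[O-]>>CC(C)[C@@H:3]1[C@@H:5]2OC(=O)[C@@H:8]([CH:7]=[CH:4]2)[C@H:2]1[N+](=O)[O-]`

`O=c1o[cH:5][cH:4][cH:7][cH:8]1.CC/[CH:3]=[CH:2]/[N+](=O)[O-]>>CC[C@H:3]1[C@H:5]2OC(=O)[C@H:8]([CH:7]=[CH:4]2)[C@@H:2]1[N+](=O)[O-]`

As drawn, from left to right, either reaction is a Diels-Alder reaction of a 2-pyrone with an alkene.

One change between the two structures: the group on C3 is an isopropyl group in the isopropyl member and an ethyl group in the ethyl member. The pyrone is common to both, a six-membered ring holding one ring oxygen, a carbonyl carbon bonded to that oxygen, and four ring carbons. Going round from the ring oxygen, these carbons are C5, C4, C7 and C8, and C8 closes the ring at the carbonyl carbon. The stretch from C5 to C8 is the diene. In the alkene partner, C3 is double-bonded to C2, and C2 carries a nitro group.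

The bonds are the same in both reactions: C8-C2 forms and C5-C3 forms, and nothing is drawn as breaking. C2-C3 drops to a single bond. C4-C5 drops to a single bond, C8-C7 drops to a single bond, and C7-C4 rises to a double bond.

The changed group sits directly on C3, an atom that gains a bond, and next to C2, which gains one too. Its attachment carbon carries two methyl groups in the isopropyl member and one in the ethyl member.

Each product is a bridged bicycle with C5 and C8 as bridgeheads, linked by three two-atom bridges: the ring oxygen and carbonyl carbon, still an ester; C4 and C7, now joined by the double bond; and C3 and C2, bearing the alkyl group and the nitro group.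

A barrier means, for both members, the height above the separated molecules; every barrier below is an electronic energy in the gas phase; one set of geometries, from B3LYP-D3(BJ)/def2-SVP, serves both levels; two barriers that lie 1.0 kcal/mol or less apart count as too close to call.

The isopropyl member comes to a barrier of 27.3 kcal/mol at B3LYP/def2-SVP, the ethyl member to one of 25.6 kcal/mol; the gap is 1.7 kcal/mol, and the lower barrier is the ethyl member's.

The barriers at B3LYP-D3(BJ)/def2-SVP are 14.8 kcal/mol for the isopropyl member and 14.1 kcal/mol for the ethyl member; at 0.7 kcal/mol apart the two are too close to call.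

From B3LYP/def2-SVP to B3LYP-D3(BJ)/def2-SVP the isopropyl member's barrier moves by -12.5 kcal/mol and the ethyl member's by -11.5 kcal/mol; taken as the ethyl member's barrier less the isopropyl member's, the gap is -1.7 kcal/mol at B3LYP/def2-SVP and -0.7 kcal/mol at B3LYP-D3(BJ)/def2-SVP, a move of 1.0 kcal/mol.

Across 178 counted pairs of 125 reactions in this class, by size, the median move is 11.0 kcal/mol for a barrier and 0.8 kcal/mol for a gap, and eight gaps of ten move by 1.4 kcal/mol or less; among the 122 pairs with a called gap at B3LYP/def2-SVP the order is the same at B3LYP-D3(BJ)/def2-SVP for 107, the other way round for 1 and too close to call for 14; the count takes in this pair too.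

When a further pair of the class is taken up, carry the gap over from B3LYP/def2-SVP to B3LYP-D3(BJ)/def2-SVP unchanged and allow 1.4 kcal/mol, which covers eight cases of ten; a barrier by itself moves by 11.0 kcal/mol in the median, at least twice as far as a gap (0.8 kcal/mol); how true either level is lies outside these numbers.

Worked on this pair: a move of 1.0 kcal/mol, within the allowance of 1.4 kcal/mol; the order of the two is called at B3LYP/def2-SVP and too close to call at B3LYP-D3(BJ)/def2-SVP.

How often such an estimate holds was counted on some computed cases of the class; for further cases it may hold less often.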